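`C[C:5]1=[C:6](c2cccc([N+](=O)[O-])c2)[CH2:4]O[CH2:8]1`

Which bonds have to be made and broken among H4, H8, C8 and C4? Here is the reaction: `C[C:5]1=[C:6](c2cccc([N+](=O)[O-])c2)[CH2:4]O[CH2:8]1>>C[c:5]1[c:6](-c2cccc([N+](=O)[O-])c2)[cH:4]o[cH:8]1.[H][H]`. The step drawn here, read from left to right, is a loss of dihydrogen from a five-membered ring (a 1,4-elimination across the ring).

Start with the reactant, a dihydrofuran. You have a five-membered ring of one oxygen and four carbons. The oxygen is bonded to C8 and to C4, C8 is bonded to C5, C4 is bonded to C6, and C5 and C6 are joined by the one double bond of the ring.

What sits at the reacting atoms? C8 and C4 are methylene carbons, each with two hydrogens: H8 is one of the pair on C8, and H4 is one of the pair on C4. C5 carries a methyl group. C6 carries a phenyl ring, and that phenyl ring has a nitro group meta to its bond to C6. Neither C5 nor C6 bears a hydrogen.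

Now the changes. One bond forms: H4-H8, which joins a hydrogen from C8 to a hydrogen from C4, the two ring carbons on either side of the oxygen. Two bonds break: H4-C4 and C8-H8. And what happens in the carbon framework of the ring? C4-C6 rises to a double bond. C5-C8 rises to a double bond. C6-C5 drops to a single bond. The oxygen keeps its two ring bonds, and the methyl and nitrophenyl groups take part in none of these changes.

What you get is dihydrogen and a furan, whose ring has its new double bonds at C4-C6 and C5-C8, with one hydrogen on each of C8 and C4.

In this class one molecule passes through the saddle point; level, geometries and harmonic frequencies: B3LYP-D3(BJ)/def2-SVP, gas phase; both barriers count from the reactant at its lowest located minimum. Added here is the change in zero-point energy, the energy that a molecule's vibrations keep even at absolute zero. The barrier goes from 51.1 kcal/mol in electronic energy to 46.5 kcal/mol with zero-point energy: by -4.6 kcal/mol. In the 159 reactions counted for this class the median correction is -4.6 kcal/mol, four in five from -5.1 kcal/mol to -4.5 kcal/mol. Among these reactions a correction of -4.6 kcal/mol brought the electronic barrier to the one with zero-point energy, within a margin of 0.5 kcal/mol, in at least four cases in five. 51.1 kcal/mol less 4.6 kcal/mol leaves 46.5 kcal/mol; computed: 46.5 kcal/mol; the gap, 0.0 kcal/mol, lies inside the margin.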